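`CN1[CH2:3][CH:7]=[C:4](Cl)[CH2:6]1`

Let us begin with the bonds that have to be made and broken. H3-H6 forms. H3-C3 breaks, and C6-H6 breaks. That is the whole list of bonds that appear or vanish, and you can read it straight off the reaction: `CN1[CH2:3][CH:7]=[C:4](Cl)[CH2:6]1>>Cn1[cH:3][cH:7][c:4](Cl)[cH:6]1.[H][H]`.

Now look at the reactant, `CN1[CH2:3][CH:7]=[C:4](Cl)[CH2:6]1`. It is a five-membered ring of one nitrogen and four carbons, and the nitrogen carries a methyl group. C3 and C6 are the two ring carbons bonded to that nitrogen. Each of them carries two hydrogens, and H3 on C3 and H6 on C6 are the ones that leave. C7 and C4 are joined by the ring's double bond, and C4 carries the chlorine. C3 is bonded to C7, and C6 is bonded to C4.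

What happens to the ring? Draw the product, `Cn1[cH:3][cH:7][c:4](Cl)[cH:6]1`, and go round it atom by atom. C3 and C6 each keep one hydrogen, the methyl group stays on the nitrogen, and the chlorine stays on C4. C3-C7 gains double-bond character. C4-C6 gains double-bond character. C7-C4 drops to a single bond. H3 and H6 leave as `[H][H]`.

The step drawn here, read from left to right, is a loss of dihydrogen from a five-membered ring (a 1,4-elimination across the ring).

That leaves several things open, and I want you to hold them in mind as we walk. Where on the path does the transition state lie? Do the three bonds to H3 and H6 change together, or one after the other? How high is the climb? And where does the product end stand against the reactant end?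

Two conventions come in here. Bond orders are Wiberg bond orders in the IAO basis and charges are IAO charges. Unless something else is named, an energy here is an electronic energy at B3LYP-D3(BJ)/def2-SVP in the gas phase, and a barrier is counted from the minimum at the reactant end of the path.

Now we walk. Put your eye on three contacts: H3 to H6, H3 to C3, and C6 to H6. What do they look like at the opening point we take? 5% into the stretch of the path in which the bonds change, the electronic energy at B3LYP-D3(BJ)/def2-SVP in the gas phase stands at 22.7 kcal/mol above the minimum at the reactant end of the path; H3-H6 is 1.66 Å long (bond order 0.05), H3-C3 is 1.20 Å long (0.84), C6-H6 is 1.19 Å long (0.84).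

Next, look for the top of the climb. Where is it? The transition state comes at 36% of the stretch of the path in which the bonds change. What do the same three contacts look like at the saddle point? 36% into the stretch of the path in which the bonds change, the electronic energy at B3LYP-D3(BJ)/def2-SVP in the gas phase stands at 46.9 kcal/mol above the minimum at the reactant end of the path; H3-H6 is 1.11 Å long (bond order 0.40), H3-C3 is 1.51 Å long (0.47), C6-H6 is 1.50 Å long (0.48). How should you place that structure between the two ends? Judged by how far the bond changes have come, the transition state is central. And how do the two bonds that break compare there? H3-C3 and C6-H6 are about equally far along at the transition state.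

How high is that top? The climb comes out as a barrier in electronic energy above the minimum at the reactant end of the path at B3LYP-D3(BJ)/def2-SVP in the gas phase that comes to 46.9 kcal/mol. Beside it stands a barrier in electronic energy above the minimum at the reactant end of the path at ωB97M-V/def2-TZVP//B3LYP-D3(BJ)/def2-SVP in the gas phase that comes to 49.3 kcal/mol.

Now the question of order. You have two carbons that each give up a hydrogen, and one new bond between those two hydrogens. Do the carbons part with them one at a time? Along the path H3-C3 and C6-H6 change together. What of the bond that forms? Along the path H3-C3 and H3-H6 change together. Along the path the bonds change in one stage.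

Walk on past the saddle point to the other side of the stretch. What do the three contacts look like at the point where we stop? 99% into the stretch of the path in which the bonds change, the electronic energy at B3LYP-D3(BJ)/def2-SVP in the gas phase stands at 16.0 kcal/mol above the minimum at the reactant end of the path; H3-H6 is 0.77 Å long (bond order 0.93), H3-C3 is 2.15 Å long (0.04), C6-H6 is 2.14 Å long (0.04). The point at 99% of that stretch is not the path's end: its energy stands 11.4 kcal/mol above the minimum at the product end of the path. For the step as a whole there is a reaction energy in electronic energy between the minima at the two ends of the path at B3LYP-D3(BJ)/def2-SVP in the gas phase that comes to 4.6 kcal/mol.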